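We begin with what struck the forecaster on seeing `N#CC[C:3](/[CH:7]=[CH:5]/CCCC[CH:6]=[CH2:9])=[CH2:2]>>N#CC[C:3]1=[CH:7][C@@H:5]2CCCC[C@@H:6]2[CH2:9][CH2:2]1`: a conjugated diene running from C2 to C5 that would add to the terminal alkene at C6 and C9 through a tether of four carbons. The step drawn here, read from left to right, is an intramolecular Diels-Alder reaction.

Let us first read the drawing slowly. Two bonds form, C5-C6 and C2-C9. C7-C3 rises to a double bond, while C5-C7, C3-C2 and C6-C9 drop to single bonds. The drawn product is a bicycle of two six-membered rings. The cyanomethyl group stands on C3.

Now back to the forecaster, who started with that substituent. The forecaster reasoned that the cyano group, insulated by its methylene, could not conjugate with the diene. It would then neither activate nor strongly polarize the system. The barrier should be that of an essentially unpolarized reaction with an unactivated alkene as partner. The forecaster judged that folding the tether would add a modest penalty. The forecaster guessed a single value for the barrier from these thoughts.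

What about the geometry? The forecaster reasoned that the short chain would hold C5 and C6 close, and that C2 and C9 at the free ends would stay further apart. The forecaster concluded that the transition state would be central.

Now we let the calculation speak, and we fix our convention for the energies. The setting, unless another is named: electronic energy, B3LYP-D3(BJ)/def2-SVP, the gas phase, with a barrier measured from the reactant at its lowest located minimum.

How high is the climb? The calculation gives a barrier of 19.1 kcal/mol in electronic energy above the reactant at its lowest located minimum at B3LYP-D3(BJ)/def2-SVP in the gas phase. The blind forecast of 23.0 kcal/mol for the barrier in electronic energy above the reactant at its lowest located minimum at B3LYP-D3(BJ)/def2-SVP in the gas phase turned out 3.9 kcal/mol too high.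

Across the whole step we have a -42.3 kcal/mol reaction energy in electronic energy between the reactant and the product, each at its lowest located minimum at B3LYP-D3(BJ)/def2-SVP in the gas phase.

Let us go to the saddle point itself, which carries a single imaginary frequency of 475i cm-1. The ring fusion there is cis. We take the two forming bonds one at a time. The optimised structure has C5-C6 measuring 2.32 Å at the transition state. The forecast of 2.18 Å for C5-C6 turned out 0.14 Å too short, which counts as a hit.

The other end of the diene has C2-C9 measuring 2.25 Å. The forecast of 2.32 Å for C2-C9 turned out 0.07 Å too long, which counts as a hit. But the guess that C2 and C9 would stay further apart than C5 and C6 does not hold: C2-C9 is slightly the shorter of the two distances.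

For scale, we write beside these C5-C6 measuring 1.56 Å at the product end of the path and C2-C9 measuring 1.54 Å.

Lengths alone leave us wanting a second measure on the board. The charges are IAO charges and the bond orders are of Wiberg's kind, in the IAO basis. The two forming bonds show C5-C6 with a bond order of 0.30 at the transition state and C2-C9 with a bond order of 0.36. Along the diene the saddle point shows C7-C3 with a bond order of 1.32, C5-C7 with a bond order of 1.52 and C3-C2 with a bond order of 1.51. The alkene carbons show C6-C9 with a bond order of 1.56.

Next we look at the motion across the saddle. C5-C6 makes up 42% of the stretching of the two forming bonds in the imaginary mode, and C2-C9 makes up 58% of the stretching of the two forming bonds in the imaginary mode.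

How far has each bond come? C5-C6 stands at 31% of its change in bond order at the transition state, and C2-C9 stands at 36% of its change in bond order. At the transition state, C2-C9 and C5-C6 are about equally far along, with a synchronicity of 0.93 at the transition state. Along the path the bonds change in one stage.

That leaves one question for the board, the place of the saddle point on the path. The two forming bonds have made 33% of their change in bond order on average at the transition state. The blind forecast that the transition state would be central does not hold: the saddle point is early.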